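A: The forecaster could see the two structures, the bonds that change, the level and the medium. It saw no number of the calculation. The step as drawn: `c1(O)cc2[c:2]([CH:6]NC(OC2(C)C)=O)cc1.c1cccc(S([CH:9]=[CH2:3])(=O)=O)c1>>c1ccc(S(=O)([CH:9][CH2:3][C@@H:6]2NC(=O)OC(C)(C)c3[c:2]2ccc(O)c3)=O)cc1`.

B: What can be read off that drawing?

A: In the substrate, C6 carries the ring nitrogen and is joined to the ring carbon C2. In the phenyl vinyl sulfone, C3 is the methylene end of the vinyl group and C9 bears the sulfonyl group. C6-C3 forms, and C3-C9 falls to a single bond. What happens here is an addition of a carbon radical to an alkene that carries an acceptor group.

B: What did the forecaster make of the radical?

A: The forecaster reasoned that the radical at C6 would be delocalised into the ring and onto the nitrogen. It thought this would make the radical nucleophilic and well matched to the alkene.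

B: That alone should ease the addition. Was there a cost?

A: The forecaster judged that the same delocalisation would make the radical rather stable. Adding should cost it the benzylic stabilisation. The sulfonyl group at C9 should offer limited compensation. The addition was therefore expected to be only mildly exothermic.

B: And on top of the electronic barrier?

A: The forecaster expected the soft modes between the partners to stiffen at the saddle point. That stiffening would add some free energy.

B: What about the forming bond?

A: The forecaster reasoned that a stabilised radical and a mild driving force would fix the C6-C3 length at the transition state.

B: Now the calculation. What stands behind its numbers?

A: Behind both geometries and energies stands a neural network potential named OrbMol v2. The measure is gas-phase free energy (low modes after Grimme, at 298 K and 1 atm), from the complex of the two partners.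

B: How high is the climb?

A: The step comes out with a barrier of 19.9 kcal/mol, and the blind guess of 11.0 kcal/mol for the barrier proved 8.9 kcal/mol too low. The start is one located arrangement of the partners, in one conformer, which need not be the lowest.

B: And the balance of the step?

A: It carries a reaction energy of 1.0 kcal/mol from start to end of the path.

B: Which lengths go with that? Take the alkene side.

A: The alkene side has a C3-C9 length of 1.32 Å at the path's reactant end, C3-C9 at 1.38 Å at the transition state and C3-C9 at 1.49 Å in the path's last minimum.

B: And the radical side?

A: There the optimised structures give C6-C2 at 1.41 Å in the path's first minimum, C6-C2 at 1.46 Å at the transition state and C6-C2 at 1.53 Å at the path's end.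

B: That leaves the new bond.

A: The finished bond shows C6-C3 at 1.54 Å at the end of the path. The length in question is C6-C3 at 2.07 Å at the transition state, and the guess of 2.27 Å for C6-C3 lay 0.20 Å too long. The potential approximates ωB97M-V with def2-TZVPD. Not drawn is a hydrogen bond at the start, from a hydrogen on nitrogen of the substrate to a sulfonyl oxygen of the phenyl vinyl sulfone.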